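What happens to the barrier if the propyl group on nitrogen is swapped for a cyclopropyl ring?

Let's read the drawing before we touch any number. The propyl member is drawn as `CCC[NH2+:4][BH3-:6].C[C@H](F)[CH:8]=[O:1]>>CCC[NH:4][BH2:6].C[C@H](F)[CH2:8][OH:1]`. N4 bears the propyl group, H4 and B6, and B6 bears H6. C8 is the aldehyde carbon, double-bonded to O1, and its neighbour is the carbon that carries fluorine and a methyl group. As drawn, H4-O1 and H6-C8 form, while H4-N4 and B6-H6 break, and C8-O1 drops to a single bond. The cyclopropyl member is drawn as `C1CC1[NH2+:4][BH3-:6].C[C@@H](F)[CH:8]=[O:1]>>C1CC1[NH:4][BH2:6].C[C@@H](F)[CH2:8][OH:1]`. Its aldehyde has the opposite drawn handedness at the carbon bearing fluorine. The two aldehydes are mirror images, and the hand is arbitrary: both amine-boranes are achiral, so each reacts alike with either enantiomer. The group that varies stands on N4 itself, an atom that loses a bond. B6, the atom that loses H6, is directly attached to N4.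

The forecaster reasoned that the ring should pull electron density away from N4. It expected this to make H4 more acidic and to ease the proton transfer to O1. It also expected less negative charge on boron and a harder transfer of H6 to C8. The forecaster judged the hydride transfer to be the more demanding part. The forecaster concluded that the two effects would partly cancel; it expected the two barriers to be about the same, with the propyl member very slightly the lower.

Energies are given in electronic energy at ωB97M-V/def2-TZVP//B3LYP-D3(BJ)/def2-SVP in the gas phase and a barrier is counted from the separated molecules, unless something else is named. On the barriers themselves, the blind forecast that the two barriers would come out about the same does not hold: the barrier in electronic energy above the separated molecules at ωB97M-V/def2-TZVP//B3LYP-D3(BJ)/def2-SVP in the gas phase for the cyclopropyl member, 1.5 kcal/mol, is lower than that for the propyl member, 2.8 kcal/mol. The blind forecast of 0.4 kcal/mol for the gap between the two barriers in electronic energy above the separated molecules at ωB97M-V/def2-TZVP//B3LYP-D3(BJ)/def2-SVP in the gas phase came out 0.9 kcal/mol too small. Computed from one member to the other, the barrier in electronic energy above the separated molecules at ωB97M-V/def2-TZVP//B3LYP-D3(BJ)/def2-SVP in the gas phase of the propyl member lies 1.3 kcal/mol above that of the cyclopropyl member.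

Now look at each transition state in turn. Bond orders are Wiberg bond orders in the IAO basis, at B3LYP-D3(BJ)/def2-SVP. The transition state is early in both members.

Begin at N4, where the group sits, and ask about H4. H4-O1 and H4-N4 are about equally far along at the transition state of the propyl member, and H4-O1 and H4-N4 are about equally far along at the transition state of the cyclopropyl member.

Then take H6, which stands on B6. B6-H6 and H6-C8 are about equally far along at the transition state of the propyl member, and at the transition state of the cyclopropyl member, B6-H6 and H6-C8 are about equally far along.

Next, set the two moving hydrogens against each other, one member at a time. At the transition state of the propyl member, H4-N4 is less advanced than H6-C8, and at the transition state of the propyl member, B6-H6 is further along than H4-O1. At the transition state of the cyclopropyl member, H6-C8 is further along than H4-N4, and at the transition state of the cyclopropyl member, H4-O1 is less advanced than B6-H6.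

Placing the members side by side, the two members are about the same in the H4-O1 distance, the H6-C8 distance, the H4-N4 distance, the B6-H6 distance, the share of its change in bond order that H4-O1 has made, the share of its change in bond order that H6-C8 has made, the share of its change in bond order that H4-N4 has made and the share of its change in bond order that B6-H6 has made, all at the transition state.

At the end of the step, with both products formed, the reaction energy in electronic energy between the separate, relaxed molecules of the two sides at ωB97M-V/def2-TZVP//B3LYP-D3(BJ)/def2-SVP in the gas phase for the cyclopropyl member, -26.6 kcal/mol, is lower than that for the propyl member, -25.5 kcal/mol.

Last, the barrier in electronic energy above the separated molecules at B3LYP-D3(BJ)/def2-SVP in the gas phase for the cyclopropyl member, -5.1 kcal/mol, is lower than that for the propyl member, -3.8 kcal/mol.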